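`C/C=[C:9](C)\[N:1]=[C:7](\C)[NH2:3]`

On the drawn reactant, C7 bears a methyl group and the amino nitrogen N3, while C9 bears a methyl group and an ethylidene group: `C/C=[C:9](C)\[N:1]=[C:7](\C)[NH2:3]>>C[C:7]#[N:1].C/C=[C:9](/C)[NH2:3]`. A class here gathers steps in which the same bonds change; in this step a carbon-nitrogen bond forms, two carbon-nitrogen bonds break and a carbon-nitrogen double bond becomes a triple bond; its fellow members are steps that start from one molecule, from a public data set, recomputed here. The sorting looks at the changing bonds and at which of them share an atom, at nothing beyond in the molecule; the members hold up to 9 non-hydrogen atoms.

The reactant is one open-chain molecule, an amidine with C7 as its central carbon, double-bonded to N1 and single-bonded to N3. N3 carries two hydrogens. N1 carries none and is bonded to both carbons, C7 and C9, the latter an alkene carbon through its ethylidene group. In the reactant, C9 and N3 stand apart by a chain of three bonds, running through N1 and C7. The new single bond of the step joins these two ends: C9-N3 forms. C9-N1 breaks and C7-N3 breaks, which severs the chain at N1 on one side and at N3 on the other. C7-N1 rises to a triple bond. At the saddle point, C9, N1, C7 and N3 make up a ring of four atoms. Two molecules stand on the product side. One is acetonitrile, where N1 now bears a triple bond to C7 as its sole bond. The other is an enamine, where C9 now bears N3 in the position that N1 held.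

One level throughout, B3LYP-D3(BJ)/def2-SVP, geometries and harmonic frequencies included; 298.15 K, an ideal gas at 1 atm; in this class one molecule passes through the saddle point; each barrier is taken from the minimum at the reactant end of the path. To reach a free energy of activation the electronic barrier is corrected for zero-point energy, for thermal enthalpy and, through minus the temperature times its change, for entropy. This step has an electronic barrier of 87.2 kcal/mol; in free energy it stands at 85.1 kcal/mol: a correction of -2.1 kcal/mol. Four in five of 36 counted steps of the class show a correction from -2.9 kcal/mol to -1.0 kcal/mol, median -1.9 kcal/mol; this step's correction lies inside that range. Taking 1.9 kcal/mol off the electronic barrier of each of these steps gave the one in free energy to within 1.0 kcal/mol in at least four cases in five: the margin to keep. Here: 85.3 kcal/mol with the median correction, 85.1 kcal/mol by the calculation: 0.2 kcal/mol apart, inside the margin.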